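At the saddle point of this step, what remains of the two bonds that break?

The step as drawn is `[CH2:1](CC1C(=O)OCC=1)[C@@:2]1([O:9][C:5](=[O:4])C)[C@]2(C)CCC([C@@](CO)([C@H]2CCC1=C)C)=O>>C1CC(=C)/[C:2](=[CH:1]\CC2C(OCC=2)=O)[C@]2([C@H]1[C@@](C)(C(CC2)=O)CO)C.[O:9]=[C:5](C)[OH:4]`. In kind, the step is a loss of acetic acid from an acetate.

Which bonds have to change? O4-H1 forms, C2-O9 breaks and C1-H1 breaks. H1 sits on C1 in the reactant and on O4, the carbonyl oxygen of the acetate, in the product. Within the acetate group, C5-O4 falls to a single bond and O9-C5 rises to a double bond. C2-C1 becomes a double bond as well. The acetic acid holds O9, C5, O4 and H1.

Which groups sit on the reacting atoms? C2 is a ring carbon bonded to three carbons and to O9, and it bears no hydrogen. One of its ring neighbours carries the exocyclic methylene group, and the other carries a methyl group and belongs to the ring fusion. C1 bears two hydrogens, H1 among them, and a methylene group that links it to a five-membered lactone ring. In the product, the double bond between C2 and C1 stands beside the exocyclic double bond.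

How long are the reacting bonds at the saddle point, set beside the reactant and the product? For the two bonds that break, the calculation gives C2-O9 of length 1.46 Å at the path's reactant end and C1-H1 at 1.09 Å at the reactant end. The computed saddle point has lengths of 1.40 Å for O4-H1 and 2.21 Å for C2-O9 and 1.25 Å for C1-H1 at the transition state. The acetic acid carries O4-H1 measuring 0.98 Å at the path's end.

How much bonding do these lengths stand for? Here, the bond orders are Wiberg's, from GFN2-xTB. The saddle point holds C2-O9 with a bond order of 0.19 at the saddle point and C1-H1 with a bond order of 0.52. The bond that forms appears as O4-H1 with a bond order of 0.28. Within the acetate group, the two carbon-oxygen bonds stand as C5-O4 with a bond order of 1.40 and O9-C5 with a bond order of 1.51. Between the two carbons, the same structure has C2-C1 with a bond order of 1.35.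

What does the step cost in energy, and where do the products lie? The origin of the structures and energies is OrbMol v2, a neural network potential. The potential aims to copy ωB97M-V/def2-TZVPD. Electronic energies were corrected by a small network taught on related steps at the potential's target DFT level. For the energies, the scale is gas-phase electronic energy, from the starting minimum. The step faces an activation barrier of 47.7 kcal/mol. The two products come with a reaction energy of 6.1 kcal/mol from the first minimum to the last, where the products lie together as one complex. The path started from a single initial conformer. Zero-point energy is not part of the electronic energies, while a hydrogen moves in this step.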